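Let us begin with what the forecaster could see and what it could not. It had the structures, the bonds that change, the level, the medium and the question; it had no number from the calculation. We put the same drawing on the board: `CC(=O)c1cccc([C:4]#[N+:9][S-:7])c1.C[CH:1]=[CH2:8]>>CC(=O)c1cccc([C:4]2=[N:9][S:7][CH2:8][C@H:1]2C)c1`. As drawn, from left to right, this step is a 1,3-dipolar cycloaddition of a nitrile sulfide to an alkene. Partner A is `CC(=O)c1cccc([C:4]#[N+:9][S-:7])c1`, which bears C4, S7 and N9, and partner B is `[CH2:8]=[CH:1]C`, which bears C1 and C8.

Let us read the drawing slowly. In partner A a benzene ring carries an acetyl group and, in the meta position, the chain of C4, N9 and S7, with a formal plus on N9 and a formal minus on S7. In partner B the double bond C1-C8 has a methyl group on C1 and a methylene end at C8. Two bonds form, C4-C1 and S7-C8. C1-C8 drops to a single bond, and C4-N9 is drawn triple on the left and double on the right. The product carries a five-membered ring.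

What would one say from these structures alone? The forecaster reasoned that a nitrile sulfide would be reactive toward a simple alkene. The forecaster thought that putting C4 next to the methyl group would make this path dearer than the alternative. It guessed a value for the barrier on that basis of reasoning. The forecaster reasoned that a reactive dipole and a strongly exothermic step would give an early transition state. It expected both forming bonds to be still long there. The forecaster argued that the larger size of sulfur would make S7-C8 the longer of the two. It guessed a length for each.

Now we turn to the calculation, and we start at the saddle point, where the optimised structure has a single imaginary frequency of 341i cm-1. Along the path the bonds change in one stage. What do the atoms do as the system crosses the top? Over the top, C4-C1 makes up 72% of the stretching of the two forming bonds in the imaginary mode, and S7-C8 makes up 28% of the stretching of the two forming bonds in the imaginary mode.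

How far apart are the two new contacts at that point? On the carbon side the structure has C4-C1 at 2.28 Å at the transition state. The forecast of 2.28 Å for C4-C1 was exactly right, which counts as a hit. Over at the sulfur end we find S7-C8 at 2.72 Å. The forecast of 2.55 Å for S7-C8 was 0.17 Å too short. For scale, we write beside them C4-C1 at 1.53 Å at the product end of the path and S7-C8 at 1.85 Å.

Now for the electrons: the bond orders are of Wiberg's kind, in the IAO basis and the charges are IAO charges, at B3LYP-D3(BJ)/def2-SVP. On the two new bonds the board gets C4-C1 with a bond order of 0.28 at the transition state and S7-C8 with a bond order of 0.26. The other two bonds on our list show C4-N9 with a bond order of 2.11 and C1-C8 with a bond order of 1.66. Measured as progress, C4-C1 has covered 28% of the way to its product bond order, and S7-C8 has covered 27% of the way to its product bond order. The two forming bonds have made 28% of their change in bond order on average, and the structure has a synchronicity of 0.97 at the transition state. The blind forecast that the transition state would be early holds: this is an early transition state.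

What does the charge do meanwhile? On sulfur we write S7 with a charge of -0.09 e at the reactant end of the path and then S7 with a charge of 0.05 e at the transition state. Across the two partners we note a net charge of 0.00 e on partner A at the transition state and a net charge of 0.00 e on partner B at the transition state.

For the energies from here on, unless something else is named, an energy here is an electronic energy with zero-point energy at ωB97M-V/def2-TZVP on geometries from B3LYP-D3(BJ)/def2-SVP in the gas phase, and a barrier is counted from the separated molecules. We take the frontier orbitals of each partner in turn. Partner A brings the HOMO of partner A at -5.9 eV at B3LYP-D3(BJ)/def2-SVP and the LUMO of partner A at -2.4 eV at B3LYP-D3(BJ)/def2-SVP. Partner B brings the HOMO of partner B at -7.0 eV at B3LYP-D3(BJ)/def2-SVP and the LUMO of partner B at 0.4 eV at B3LYP-D3(BJ)/def2-SVP. Pairing them across, the gap from the HOMO of partner B to the LUMO of partner A at B3LYP-D3(BJ)/def2-SVP, 4.6 eV, is smaller than the gap from the HOMO of partner A to the LUMO of partner B at B3LYP-D3(BJ)/def2-SVP, 6.4 eV.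

What does it cost to bend the two molecules into the shape they have at the saddle point? Here the electronic distortion energy of partner B at B3LYP-D3(BJ)/def2-SVP in the gas phase, 5.5 kcal/mol, is smaller than that of partner A, 15.3 kcal/mol. Once distorted, the partners show an electronic interaction energy of -15.0 kcal/mol between the two distorted partners at the transition state at B3LYP-D3(BJ)/def2-SVP in the gas phase. Across the whole step we write a -49.1 kcal/mol reaction energy in electronic energy with zero-point energy between the separate, relaxed molecules of the two sides at ωB97M-V/def2-TZVP//B3LYP-D3(BJ)/def2-SVP in the gas phase.

That leaves the height of the climb, which we have kept for the end of the board. It enters as a barrier of 5.9 kcal/mol in electronic energy above the separated molecules at B3LYP-D3(BJ)/def2-SVP in the gas phase. The calculation then gives a barrier of 11.3 kcal/mol in electronic energy with zero-point energy above the separated molecules at ωB97M-V/def2-TZVP//B3LYP-D3(BJ)/def2-SVP in the gas phase. The blind forecast of 12.0 kcal/mol for the barrier in electronic energy with zero-point energy above the separated molecules at ωB97M-V/def2-TZVP//B3LYP-D3(BJ)/def2-SVP in the gas phase was 0.7 kcal/mol too high, which counts as a hit.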